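Here is the step on the board: `c1ccccc1[C:3]([C@@]12[C@H](CCCC2)CC(CCCCCC)=C1c1ccccc1)=[CH2:2].C[CH:9]C>>c1cccc(c1)C1[C@@]2([C:3]([CH2:2][CH:9](C)C)c3ccccc3)[C@H](CCCC2)CC=1CCCCCC`. Look at what sits on the reacting atoms. C3 carries a phenyl ring and a ring carbon that bears no hydrogen. C2 is a bare methylene end with two hydrogens. C9 is the radical carbon of the isopropyl radical `C[CH:9]C`, with two methyl groups and one hydrogen on it.

What has to change? One bond forms, C2-C9. C2-C3 falls to a single bond. In the product as drawn, the unpaired electron sits on C3, the carbon that bears the phenyl ring.

The drawing shows an addition of a carbon radical to the methylene carbon of a vinyl arene.

So here are two questions for you. How close do C2 and C9 stand at the transition state, and how far has C2-C3 stretched there? The computation returns a C2-C9 length of 2.28 Å in the transition structure, and beside it C2-C3 measuring 1.36 Å in the transition state. Now compare the substrate, with C2-C3 of length 1.33 Å at the reactant end. The other side of the arrow has C2-C3 measuring 1.50 Å at the product end, together with C2-C9 of length 1.55 Å at the product end of the path.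

How high does the barrier lie, then? For the energies, gas-phase electronic energy is meant, measured from the isolated molecules. Behind geometries and energies stands the neural network potential OrbMol v2. This addition has a barrier that comes to 2.1 kcal/mol. And where does the step come out? It comes out with a reaction energy of -31.2 kcal/mol between the separate, relaxed molecules of both sides. The path started from a single starting conformer. The potential imitates ωB97M-V/def2-TZVPD. To agree with DFT on steps of this kind, the energy of the separated reactants was raised by four tenths of a kcal/mol.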